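I start at the reactant end of the path. The reaction as drawn is `c1ccc([C:4]2([N+:6](=[O:2])[O-:3])CCC[CH2:1]2)cc1>>[O:2]=[N:6][OH:3].c1ccc([C:4]2=[CH:1]CCC2)cc1`. I take the left side. The reactant is `c1ccc([C:4]2([N+:6](=[O:2])[O-:3])CCC[CH2:1]2)cc1`. A five-membered ring of carbon atoms holds C4 and C1 as neighbours. Three methylene carbons close the ring between them. C4 carries a phenyl ring and a nitro group, and it has no hydrogen. N6 is the nitrogen of that group. It is double-bonded to O2 and single-bonded to O3. N6 holds the formal positive charge, O3 the formal negative one. H1 is one of the two hydrogens on C1. Along the bonds, H1 is linked to O3 through C1, C4 and N6. That chain has five atoms.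

Now the right side. In `[O:2]=[N:6][OH:3]`, N6 carries O2 and O3, and the former H1 is bonded to O3. In `c1ccc([C:4]2=[CH:1]CCC2)cc1`, the five-membered ring and the phenyl ring remain, and C1 and C4 share a double bond.

I write down what must change. H1-O3 forms. H1-C1 breaks. C4-N6 breaks. C1-C4 rises to a double bond. The step drawn here, read from left to right, is a five-centre loss of nitrous acid from a nitroalkane.

I want the path itself now, and it needs two conventions. By bond order is meant the Wiberg bond order in the IAO basis, by charge the IAO charge. Unless something else is named, barriers are counted from the minimum at the reactant end of the path and given in electronic energy, in the gas phase, at B3LYP-D3(BJ)/def2-SVP.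

I look at H1-O3, H1-C1 and C4-N6 on this path. At 27% of the stretch of the path in which the bonds change, the electronic energy at B3LYP-D3(BJ)/def2-SVP in the gas phase is 14.8 kcal/mol above the minimum at the reactant end of the path, with H1-O3 at 2.04 Å (bond order 0.03), H1-C1 at 1.10 Å (0.90), C4-N6 at 1.99 Å (0.53).

Where does the transition state lie? The transition state comes at 83% of the stretch of the path in which the bonds change. Where does H1 stand at that point? At 83% of the stretch of the path in which the bonds change, the electronic energy at B3LYP-D3(BJ)/def2-SVP in the gas phase is 36.4 kcal/mol above the minimum at the reactant end of the path, with H1-O3 at 1.31 Å (bond order 0.38), H1-C1 at 1.31 Å (0.46), C4-N6 at 2.41 Å (0.14). The climb to this saddle point comes out as a 36.4 kcal/mol barrier in electronic energy above the minimum at the reactant end of the path at B3LYP-D3(BJ)/def2-SVP in the gas phase. Beside it stands a 40.7 kcal/mol barrier in electronic energy above the minimum at the reactant end of the path at ωB97M-V/def2-TZVP//B3LYP-D3(BJ)/def2-SVP in the gas phase.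

How does the transition state rate as early or late? Early or late is judged here by the bond orders: on average the three forming and breaking bonds have come 61% of their way at the transition state (early under 40%, late over 60%), which makes it late; the place on the way, in per cent of the stretch, is a second measure. Along the path the bonds change in one stage. Do C4-N6, H1-C1 and H1-O3 change together or one after the other? Along the path H1-O3 lags behind C4-N6, and along the path H1-C1 lags behind C4-N6. How do H1-C1 and H1-O3 run against each other? Along the path H1-C1 and H1-O3 change together.

The bond to watch now is H1-O3. At 99% of the stretch of the path in which the bonds change, the electronic energy at B3LYP-D3(BJ)/def2-SVP in the gas phase is 24.4 kcal/mol above the minimum at the reactant end of the path, with H1-O3 at 1.00 Å (bond order 0.74), H1-C1 at 1.76 Å (0.09), C4-N6 at 2.45 Å (0.03). The point at 99% of that stretch is not the path's end: its energy stands 11.7 kcal/mol above the minimum at the product end of the path. The calculation gives a reaction energy that comes to 12.7 kcal/mol in electronic energy between the minima at the two ends of the path at B3LYP-D3(BJ)/def2-SVP in the gas phase.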